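What can you say about this barrier before anything is computed for this molecule? Start with the drawings, and let the numbers wait.

You have two small partners. One is `N[CH:5]=[CH2:2]`, where an amino group stands on C5 and C5 is doubly bonded to the methylene carbon C2. The other is `C#[C:1][NH2:6]`, where the nitrogen N6 stands on C1, one carbon of a triple bond. The product is `C#[C:1][CH2:2][CH:5](N)[NH2:6]`. Compare the two sides atom by atom. What has happened? C2-C1 forms, C5-N6 forms, and N6-C1 breaks. C5-C2 drops to a single bond. So the amino nitrogen leaves the alkyne carbon and lands on C5, while the alkyne carbon takes hold of C2. Count the reacting atoms: C1, C2, C5 and N6 close a ring of four atoms at the transition state.

Now step back from this pair of molecules. Is there a set of related reactions to lean on?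

What makes these reactions one class: C2-C1 and C5-N6 form, N6-C1 breaks, and C5-C2 changes its bond order; two reactant molecules; the RGD1 data set, computed anew at B3LYP-D3(BJ)/def2-SVP. Nothing else is shared by rule. The numbers of the class are counted over 47 of the reactions of this class from the RGD1 data set that we have computed anew, each with a path of our own that joins its two ends.

Before you trust such a card, ask how close it comes on its own ground. One convention is needed here: what follows is electronic energy at ωB97M-V/def2-TZVP on geometries from B3LYP-D3(BJ)/def2-SVP in the gas phase wherever nothing else is named, with each barrier counted from the complex of the two partners. Tested on itself, the card shows a mean absolute error of 7.3 kcal/mol for the card's own estimate of the barrier in electronic energy (the median of the other members), each member left out in turn.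

Where does the class lie? Its anchor is a median barrier of the class of 56.5 kcal/mol in electronic energy above the complex of the two partners. Toward the bottom of the spread you find a 10th-percentile barrier of the class of 45.6 kcal/mol.

What does that give for our pair? Here the class card's estimate of 56.7 kcal/mol for the barrier in electronic energy above the complex of the two partners at ωB97M-V/def2-TZVP//B3LYP-D3(BJ)/def2-SVP in the gas phase, made without this reaction, came out 10.4 kcal/mol too high. Keep in mind what that number is: a value borrowed from neighbours, with nothing worked out for these two molecules.

And the case itself? For this pair the saddle point search yields a barrier of 46.3 kcal/mol in electronic energy above the complex of the two partners at ωB97M-V/def2-TZVP//B3LYP-D3(BJ)/def2-SVP in the gas phase. Across the whole path the calculation finds a reaction energy of -17.7 kcal/mol in electronic energy between the minima at the two ends of the path at ωB97M-V/def2-TZVP//B3LYP-D3(BJ)/def2-SVP in the gas phase.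

The same game can be played with the geometry of the four-atom ring. How widely do the lengths scatter over the card? For the new carbon-carbon bond the spread runs from a 10th-percentile C2-C1 length of 1.60 Å at the transition states of the class to a 90th-percentile C2-C1 length of 2.14 Å. The card also holds a median C5-N6 length of 2.02 Å and a 10th-percentile N6-C1 length of 1.52 Å.

Now take the three bonds of our reaction in turn. For the carbon-carbon bond, the class card's estimate of 1.80 Å for C2-C1 at the transition state, made without this reaction, came out 0.24 Å too long. For the new bond to nitrogen, the class card's estimate of 2.02 Å for C5-N6 at the transition state, made without this reaction, came out 0.02 Å too short. For the bond that is given up, the class card's estimate of 1.54 Å for N6-C1 at the transition state, made without this reaction, came out 0.05 Å too long. The optimised saddle point itself has C2-C1 at 1.56 Å and C5-N6 at 2.04 Å and N6-C1 at 1.49 Å at the transition state.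

How far has the carbon-carbon bond come, set against the other two? One definition is due: bond orders are Wiberg bond orders in the IAO basis, at B3LYP-D3(BJ)/def2-SVP. On that count, C2-C1 is further along than C5-N6 at the transition state, and C2-C1 is further along than N6-C1 at the transition state. As for where the saddle point lies on the path, this is a central transition state.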